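The exam question asks for the course of the step `[NH:6]=[NH:4].CC(C)[CH:7]=[O:8]>>CC(C)[CH2:7][OH:8].[N:6]#[N:4]`, followed from its reactant end to its product end. The step drawn here, read from left to right, is a transfer of two hydrogens from cis-diimide to a carbonyl group.

At the reactant end stand two molecules. One is `[NH:6]=[NH:4]`: N6 and N4 are joined by a double bond, with H6 on N6 and H4 on N4. The other is `CC(C)[CH:7]=[O:8]`: C7 is joined to O8 by a double bond, and C7 also carries one hydrogen and a carbon with two methyl groups. Both hydrogens on the nitrogens have to move. H6 goes from N6 to C7, and H4 goes from N4 to O8. Two bonds therefore break, H6-N6 and N4-H4, and two form, H6-C7 and H4-O8. The product side shows `CC(C)[CH2:7][OH:8]` and `[N:6]#[N:4]`. C7-O8 drops to a single bond, and N6-N4 rises to a triple bond. C7 and O8 each take up one hydrogen, and N6 and N4 end with none.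

The level is B3LYP-D3(BJ)/def2-SVP in the gas phase and the energies are given in electronic energy, unless something else is named; a barrier is counted from the complex of the two partners. The bond orders are of Wiberg's kind, in the IAO basis. The four bonds to watch are H6-C7 and H4-O8 on the carbonyl side, and H6-N6 and N4-H4 on the nitrogen side. 1% into the stretch of the path in which the bonds change, the electronic energy at B3LYP-D3(BJ)/def2-SVP in the gas phase stands at 0.4 kcal/mol above the complex of the two partners; H6-C7 is 1.84 Å long (bond order 0.10), H4-O8 is 1.65 Å long (0.12), H6-N6 is 1.08 Å long (0.81), N4-H4 is 1.07 Å long (0.78).

Where does the transition state lie? The transition state comes at 27% of the stretch of the path in which the bonds change. How do H6-C7, H4-O8, H6-N6 and N4-H4 stand at that point? 27% into the stretch of the path in which the bonds change, the electronic energy at B3LYP-D3(BJ)/def2-SVP in the gas phase stands at 1.3 kcal/mol above the complex of the two partners; H6-C7 is 1.61 Å long (bond order 0.21), H4-O8 is 1.44 Å long (0.23), H6-N6 is 1.15 Å long (0.69), N4-H4 is 1.13 Å long (0.67). How do these four bonds compare with each other at the transition state? At the transition state, H6-C7, H4-O8, H6-N6 and N4-H4 are about equally far along. And how far have the bond changes come overall? Judged by how far the bond changes have come, the transition state is early.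

How high is the barrier at the transition state? The step has a barrier in electronic energy above the complex of the two partners at B3LYP-D3(BJ)/def2-SVP in the gas phase that comes to 1.3 kcal/mol. Beside it stands a barrier in electronic energy above the complex of the two partners at ωB97M-V/def2-TZVP//B3LYP-D3(BJ)/def2-SVP in the gas phase that comes to 5.9 kcal/mol.

Do the bonds change together or one after the other? Along the path H4-O8 and H6-C7 change together, and along the path N4-H4 and H6-N6 change together. For the path as a whole, the path runs in one stage.

Now look once more at H6-C7 and H4-O8 on the carbonyl side and at H6-N6 and N4-H4 on the nitrogen side. 98% into the stretch of the path in which the bonds change, the electronic energy at B3LYP-D3(BJ)/def2-SVP in the gas phase stands at 51.2 kcal/mol below the complex of the two partners; H6-C7 is 1.10 Å long (bond order 0.90), H4-O8 is 0.97 Å long (0.81), H6-N6 is 1.94 Å long (0.04), N4-H4 is 1.81 Å long (0.07). At 98% of that stretch the path is not yet at its end: the energy there lies 9.2 kcal/mol above the minimum at the product end of the path. The step has a reaction energy in electronic energy between the minima at the two ends of the path at B3LYP-D3(BJ)/def2-SVP in the gas phase that comes to -60.4 kcal/mol. B3LYP-D3(BJ)/def2-SVP puts this step's reaction energy too high: on the same geometries ωB97M-V/def2-TZVP gives -68.0 kcal/mol.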